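`CCC[C:11]1=[CH:10][CH2:1][C:6](C)=[CH:9][CH2:8]1`

Note to self, start with what sits on the ring: a propyl chain on C11, a methyl group on C6, and only hydrogens on the other ring carbons, in `CCC[C:11]1=[CH:10][CH2:1][C:6](C)=[CH:9][CH2:8]1>>CCC[c:11]1[cH:10][cH:1][c:6](C)[cH:9][cH:8]1.[H][H]`. The step drawn here, read from left to right, is a loss of dihydrogen from a cyclohexa-1,4-diene to an arene.

The ring of the diene has six carbons. Its two double bonds are C10-C11 and C9-C6, and each carries one substituent at one end: the propyl chain at C11, the methyl group at C6. C10 and C9, the other ends, carry one hydrogen each. The two ring methylene carbons are C1 and C8, opposite each other across the ring. C1 bears H1 and one further hydrogen, and its ring neighbours are C10 and the methyl-bearing C6. C8 bears H8 and one further hydrogen, and its ring neighbours are C9 and the propyl-bearing C11. So each methylene carbon has one substituted and one unsubstituted alkene carbon beside it.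

Now the changes. H1-C1 breaks at one methylene carbon and C8-H8 breaks at the other, and H1-H8 forms as the one new bond, joining two hydrogens from opposite sides of the ring. Around the ring, C1-C10, C1-C6, C11-C8 and C8-C9 gain double-bond character, while C10-C11 and C9-C6 give up double-bond character. What is new in `CCC[c:11]1[cH:10][cH:1][c:6](C)[cH:9][cH:8]1` is the arene ring, with C1 and C8 each bearing a single hydrogen, and beside it stands the dihydrogen `[H][H]`.

On geometries from B3LYP-D3(BJ)/def2-SVP throughout: electronic energies in the gas phase, with barriers from the reactant at its lowest located minimum. +3.9 kcal/mol: by so much this step's barrier moves from B3LYP-D3(BJ)/def2-SVP, 46.5 kcal/mol, to ωB97M-V/def2-TZVP, 50.4 kcal/mol. The class's own record, 83 steps computed alike: a median move of +3.6 kcal/mol, eight of ten from +3.2 kcal/mol to +4.0 kcal/mol: this step lies inside that span. What to allow for on a next step of this class computed alike: 0.4 kcal/mol around the barrier at B3LYP-D3(BJ)/def2-SVP with the class's median added, as in eight of ten or more of these steps. On this step itself 46.5 kcal/mol with the median added gives 50.1 kcal/mol, 0.3 kcal/mol from the 50.4 kcal/mol at ωB97M-V/def2-TZVP: within that allowance; with nothing added the two barriers lie 3.9 kcal/mol apart; this step is itself among the 83 steps counted.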